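`C[SiH2:4][CH2:3]/[CH:7]=[CH:1]/c1ccc(F)cc1>>C[SiH2:4][C@H:1](c1ccc(F)cc1)[CH:7]=[CH2:3]`

`CC(=O)/[CH:1]=[CH:7]/[CH2:3][SiH2:4]C>>CC(=O)[C@@H:1]([SiH2:4]C)[CH:7]=[CH2:3]`

One class holds both reactions shown: taken from left to right as drawn, either one is a 1,3-silyl shift of an allylsilane.

The 4-fluorophenyl member and the acetyl member share one frame: a chain of three carbons, C3, C7 and C1, and a silicon atom, Si4, that bears a methyl group and two hydrogens. On the left-hand side of each reaction stands an allylsilane, in which Si4 is bonded to the methylene carbon C3 and a double bond joins C7 to C1. On the right-hand side stands its isomer, in which Si4 is bonded to C1 and C3 is the methylene end of a vinyl group. The right-hand side has the Si4-C1 bond, which the left-hand side lacks, and the Si4-C3 bond is gone. C3-C7 rises to a double bond, and C7-C1 drops to a single bond. The two members differ in one group, the one on C1: a 4-fluorophenyl group in the 4-fluorophenyl member, an acetyl group in the acetyl member. On the left-hand side this group sits directly on C1, a doubly bonded carbon. On the right-hand side it sits on the same atom, now a saturated carbon that also holds Si4.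

Gas phase and electronic energy are common to the four reaction energies; the same structures, those optimised at B3LYP-D3(BJ)/def2-SVP, are used at both levels; one definition serves both members: right-hand side less left-hand side, taken between the reactant and the product, each at its lowest located minimum; reaction energies are ranked with their signs, the more negative being the lower, and not ranked at 1.0 kcal/mol or less apart.

At B3LYP-D3(BJ)/def2-SVP, 6.2 kcal/mol is computed as the reaction energy of the 4-fluorophenyl member, 3.2 kcal/mol as that of the acetyl member, so that the acetyl member lies 3.0 kcal/mol lower.

The reaction energies at ωB97M-V/def2-TZVP are 4.2 kcal/mol (the 4-fluorophenyl member) and 1.9 kcal/mol (the acetyl member); the difference comes to 2.3 kcal/mol, and the lower value belongs to the acetyl member.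

Subtracting the 4-fluorophenyl member's reaction energy from the acetyl member's gives the energy of a formal exchange: the acetyl member's reaction forwards, the 4-fluorophenyl member's backwards.

On going from B3LYP-D3(BJ)/def2-SVP to ωB97M-V/def2-TZVP the reaction energy of the 4-fluorophenyl member shifts by -2.0 kcal/mol, the one of the acetyl member by -1.3 kcal/mol; that takes the difference from -3.0 kcal/mol to -2.3 kcal/mol: a change of 0.7 kcal/mol.

For this class the count runs over 245 pairs, which draw on 186 reactions: the median sizes are 0.8 kcal/mol for the shift of a reaction energy and 0.6 kcal/mol for the change of a difference; in eight pairs out of ten the change stays at 1.6 kcal/mol or less; a lower member is named at B3LYP-D3(BJ)/def2-SVP in 137 pairs; at ωB97M-V/def2-TZVP that member stays lower in 94, gives way in none, and the call is too close in 43; that count includes this pair.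

If the pair is a new one of this class, take the difference at ωB97M-V/def2-TZVP to be its value at B3LYP-D3(BJ)/def2-SVP: within 1.6 kcal/mol of that value eight times out of ten; the lower member stays the lower in 94 of 137 pairs that can be ranked; one reaction energy alone shifts by 0.8 kcal/mol in the median, more than the 0.6 kcal/mol of a difference but short of double; whether either level is right in itself, these counts do not say.

For this pair the rule is off by 0.7 kcal/mol, a miss within the 1.6 kcal/mol that covers eight pairs in ten; the ranking is the same both times: the acetyl member lies lower at B3LYP-D3(BJ)/def2-SVP and at ωB97M-V/def2-TZVP.

How often such an estimate holds was counted on some computed cases of the class; for further cases it may hold less often.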